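`O=[C:2]=[CH:6]Cl.COC(=O)[CH:8]=[O:5]`

Chlorine and one hydrogen sit on C6, and the carbon next to it, C2, carries only a terminal oxygen. That is chloroketene, `O=[C:2]=[CH:6]Cl`: C6 is double-bonded to C2, and C2 is also double-bonded to the terminal oxygen. In the other molecule, C8 holds one hydrogen and a methyl ester group, and O5 is the oxygen double-bonded to C8. That is methyl glyoxylate, `COC(=O)[CH:8]=[O:5]`, with its aldehyde group at C8 and O5. The ester's carbonyl carbon is bonded directly to C8, and the methoxy group lies one atom beyond it. The chlorine and the ester group each sit on a reacting carbon, and neither is part of a bond that changes.

The whole step as drawn: `O=[C:2]=[CH:6]Cl.COC(=O)[CH:8]=[O:5]>>COC(=O)[C@@H:8]1[C@@H:6](Cl)[C:2](=O)[O:5]1`. C6-C8 forms and C2-O5 forms in this one step, while C6-C2 drops to a single bond and C8-O5 drops to a single bond. Every atom of both molecules ends up in the product.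

The product, `COC(=O)[C@@H:8]1[C@@H:6](Cl)[C:2](=O)[O:5]1`, holds a four-membered ring and is a lactone. Going round the ring: C2, O5, C8, C6, and back to C2. C2 is now the ring's carbonyl carbon: it keeps its terminal oxygen as a double bond and has O5 as its ring neighbour. The chlorine stays on C6, which still has its hydrogen. The methyl ester group stays on C8, also with its hydrogen, and C8 is the ring carbon attached to O5. Chlorine and ester therefore end up on adjacent ring carbons, each a stereocentre as drawn. The ester group comes through intact, its own carbonyl and methoxy group untouched.

This reaction's class has a card, which rests on 31 reactions of our own computing; each is, as drawn, a [2+2] cycloaddition of a ketene with a carbonyl compound to a beta-lactone, and has a path that joins its two ends; all of them pair a monosubstituted ketene with an aliphatic aldehyde, and have 9 to 12 non-hydrogen atoms in all. At ωB97M-V/def2-TZVP//B3LYP-D3(BJ)/def2-SVP in the gas phase, all energies are electronic; a barrier counts from the separated molecules. The card's median barrier is 17.9 kcal/mol, and eight of ten of its barriers lie between 11.7 kcal/mol and 23.1 kcal/mol. How far such an estimate carries, the members show: left out in turn and given the median of the others, they are missed by 3.3 kcal/mol on the mean; for 48% of them the estimate lies within two kcal/mol. The card's estimate for this reaction, made without it, comes to 17.9 kcal/mol. Computed for this reaction itself, the barrier is 16.7 kcal/mol. That lies inside the span of the card's middle eight tenths. The estimate came out 1.2 kcal/mol too high, a miss smaller than the card's mean error of 3.3 kcal/mol. At the saddle point, C6-C8 measures 2.10 Å to 2.45 Å in eight of ten of the card's reactions, 2.33 Å by the card's estimate and 2.34 Å in the calculation; C2-O5 measures 1.68 Å to 2.10 Å in eight of ten of the card's reactions, 1.81 Å by the card's estimate and 1.84 Å in the calculation. The saddle point is early, judged by how far the bond changes have come.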